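`[Pd+:3](<-[OH:6][B-:5]1([c:4]2ccc(cc2)F)OCCO1)([c:1]1c(CC)nn(c1CO/N=C/c1c(n(nc1C)C)Oc1ccccc1C)C)<-[P:2](C)(C)C>>[Pd:3](<-[P:2](C)(C)C)([c:4]1ccc(cc1)F)(<-[OH:6][B:5]1OCCO1)[c:1]1c(CC)nn(c1CO/N=C/c1c(C)nn(C)c1Oc1c(C)cccc1)C` From the far end of the drawing, a methylphenyl ring carries an ether oxygen to a pyrazole ring with methyl groups on carbon and nitrogen. That ring bears an oxime ether arm, whose methylene group sits on a second pyrazole ring with an ethyl group on carbon and a methyl group on nitrogen. Carbon C1 of this second ring is bonded to Pd3. P2 belongs to trimethylphosphine. The next neighbour of Pd3 is the hydroxyl oxygen O6, which gives both electrons to the metal and is bonded to B5. Boron B5 sits in a five-membered ring with the two oxygens of an ethanediol unit and carries the fluorophenyl group through C4. At the start C4 is bound to B5 and already reaches the fourth site on Pd3. The step is an aryl transfer from boron to palladium (a transmetalation). The bond Pd3-C4 is completed, and C4-B5 is lost. Both geometries and energies were computed with the neural network potential OrbMol v2.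

The forecaster read the palladium as a cationic square plane, with C1 across from O6 and P2 across from C4, and the boron as an anionic tetrahedral boronate held by the bridging hydroxyl. It reasoned that C4 already touched the metal, so the path was mainly a slide of C4 from boron to palladium through the four-membered ring of Pd3, O6, B5 and C4, and that this preorganised start kept the barrier modest. It judged the fluoroaryl group a fair nucleophile and saw the chelating diolate keeping boron electron-rich, yet it charged some energy to the strong donor P2 opposite the incoming carbon, and so it settled on a real barrier rather than a free slide. It expected a clearly downhill step, as the internal charge separation collapsed in the gas phase and boron regained a planar, oxygen-stabilised centre with three neighbours, offset in part by the weak dative hydroxyl bond left in the product. At the saddle it pictured an early-to-central geometry, with the forming bond already near its final length and the breaking bond only moderately stretched.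

Only this step of the coupling was computed, starting from the bound boronate. Around Pd3, C4 faces P2 and O6 faces C1 at the top of the barrier. In the starting form Pd3-C4 is 2.33 Å, at the top of the barrier 2.15 Å, in the final form 2.04 Å. On the forming bond at the saddle point the forecaster said 2.22 Å, which is 0.07 Å too long. In the starting form C4-B5 is 1.64 Å, at the top of the barrier 2.02 Å. For the breaking bond at the saddle point the guess was 1.82 Å, 0.20 Å too short. Pd3-C1 stays at 1.98 Å throughout. In the starting form Pd3-O6 is 2.12 Å, at the top of the barrier 2.15 Å. Pd3-P2 runs from 2.22 Å in the starting form to 2.28 Å at the top of the barrier and to 2.35 Å in the final form. The total of the angles between the oxygens at B5 moves from 325° through 342° at the top of the barrier to 360°. Values are gas-phase electronic energy, counted from the starting minimum, unless said otherwise. The path crosses a saddle point 12.5 kcal/mol above the start in electronic energy. One initial conformer stands behind the barrier. On the barrier in electronic energy the forecaster gave 11.0 kcal/mol, which is 1.5 kcal/mol too low. The step also carries a barrier of 12.1 kcal/mol in free energy at 298 K, low modes after Grimme. The final form faces a return barrier of 11.3 kcal/mol in electronic energy. Counted from the start, the final form is 1.2 kcal/mol higher in electronic energy. The free energy of the step at 298 K comes to 1.0 kcal/mol. On the end minus the start in electronic energy the forecaster said -16.0 kcal/mol, which is 17.2 kcal/mol too low. The potential stands in for ωB97M-V/def2-TZVPD.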